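Acetyl groups sit on two of the four reacting carbons in `C/[N+:8]([CH2-:3])=[CH:4]\[C:6](C)=O.CC(=O)[C:9]#[CH:2]>>CC(=O)[C:9]1=[CH:2][CH2:3][N:8](C)[C@@H:4]1[C:6](C)=O`: C6 heads the one on C4, and C9 carries the other. As drawn, from left to right, this step is a 1,3-dipolar cycloaddition of an azomethine ylide to an alkyne. The left side holds two molecules. In the ylide, `[CH2-:3]/[N+:8](C)=[CH:4]/[C:6](C)=O`, the nitrogen N8 carries a methyl group and the formal positive charge, C3 is a methylene end with the formal negative charge, and C4 is the carbon of the carbon-nitrogen double bond. In the alkyne, `[CH:2]#[C:9]C(C)=O`, C2 is the terminal carbon with its hydrogen, and C9-C2 is the triple bond. The right side holds one molecule, `CC(=O)[C:9]1=[CH:2][CH2:3][N:8](C)[C@@H:4]1[C:6](C)=O`. It is a five-membered ring with one nitrogen atom. Two bonds form, C4-C9 and C3-C2, and each joins a carbon of the ylide to a carbon of the alkyne. C9-C2 is drawn as a double bond on the product side. The ylide's carbon-nitrogen double bond is gone: that link is drawn single in the product, and the formal charges of the ylide are absent there. The new C4-C9 bond places the two acetyl groups on neighbouring ring atoms. C4 is a stereocentre in the product, drawn with one configuration. The two reaction energies told here are taken between the separate, relaxed molecules of the two sides, as the product side's energy less the reactant side's; throughout this class two molecules become one; everything here is at B3LYP-D3(BJ)/def2-SVP in the gas phase, the geometries and harmonic frequencies too; 298.15 K, every species an ideal gas at 1 atm. The electronic reaction energy of this step, -76.5 kcal/mol, becomes -58.0 kcal/mol in free energy: the correction amounts to +18.5 kcal/mol. Two molecules end as one, so free motion has turned into vibration: the entropy term alone comes to +15.1 kcal/mol; the rest of the correction, +3.4 kcal/mol, is zero-point energy and thermal enthalpy. Over all 22,021 computed steps in which two molecules become one, whatever their class, none larger than 28 non-hydrogen atoms, the corrections have their median at +18.1 kcal/mol; +16.1 kcal/mol to +19.7 kcal/mol holds four in five; for a similar step of a class not counted here: add 18.1 kcal/mol to its electronic reaction energy; margin 2.0 kcal/mol. That margin comes from the classes counted, most of them cycloadditions, and does not hold for every class: many steps that join two molecules add only about 15 kcal/mol. Set apart as this class, 482 counted steps show a median correction of +17.9 kcal/mol, with +16.3 kcal/mol to +19.5 kcal/mol for four in five; this step lies inside that range. The finer rule puts the reaction energy in free energy of a further step of the class at its electronic reaction energy plus 17.9 kcal/mol, margin 1.6 kcal/mol (how far that range reaches from its median); neither margin says how accurate a reaction energy is at this level: each measures the spread of the correction. This step by the coarser rule: -58.4 kcal/mol, against -58.0 kcal/mol from the calculation, a gap of 0.4 kcal/mol, inside that rule's margin of 2.0 kcal/mol. Worked with the class's median, -76.5 kcal/mol plus 17.9 kcal/mol comes to -58.6 kcal/mol, 0.6 kcal/mol from the computed -58.0 kcal/mol, inside the class's margin of 1.6 kcal/mol; of the two the rule by the count of molecules lands nearer.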